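`CN[C:7]12N[N:6]1[CH:4]=[CH:1]2`

One bond has to break in this step, C7-N6, and the drawn structures show no new bond between atoms that were apart. The reactant `CN[C:7]12N[N:6]1[CH:4]=[CH:1]2` is bicyclic. C7 carries the methylamino group and is joined to C1, to N6 and to the ring nitrogen that bears a hydrogen. C7, N6 and that nitrogen make up a ring of three atoms. C7, N6, C4 and C1 make up a ring of four atoms, and C7-N6 is the edge that both rings share. When this shared edge is lost, the two small rings merge into one ring of five atoms, which is the ring of the product `CN[c:7]1[nH][n:6][cH:4][cH:1]1`. The remaining changes concern bonds that stay in place. In the reactant C4-C1 is drawn as a double bond, while C7-C1 and C4-N6 are drawn as single bonds; in the product all three belong to the delocalised ring of five. The whole step reads `CN[C:7]12N[N:6]1[CH:4]=[CH:1]2>>CN[c:7]1[nH][n:6][cH:4][cH:1]1`. At the saddle point the reacting atoms C7 and N6 form a ring of three atoms with a spectator, the ring nitrogen that bears a hydrogen, while the changing bonds named above make up the ring of four atoms, C7, N6, C4 and C1.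

The saddle point and the minima on both sides of it were optimised at B3LYP-D3(BJ)/def2-SVP in the gas phase; each further level enters as a single point on those structures. Two questions are open. How high is the barrier to opening C7-N6 at each of the levels? By how much does each of the other levels move it against the level of the geometries? A convention comes before the energies: barriers are counted from the minimum at the reactant end of the path; unless something else is named they are given in electronic energy, in the gas phase, at B3LYP-D3(BJ)/def2-SVP.

For the opening of the bicycle, the barrier in electronic energy above the minimum at the reactant end of the path in the gas phase, always with the saddle point and the minima on both sides as optimised at B3LYP-D3(BJ)/def2-SVP, comes to 7.7 kcal/mol at B3LYP-D3(BJ)/def2-SVP, 7.7 kcal/mol at B3LYP/def2-SVP, 10.6 kcal/mol at M06-2X/def2-TZVP and 9.9 kcal/mol at ωB97M-V/def2-TZVP.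

The reaction energies are taken in the same order of levels. At the level of the geometries the step has a -86.4 kcal/mol reaction energy in electronic energy between the minima at the two ends of the path at B3LYP-D3(BJ)/def2-SVP in the gas phase. Next stands a -86.2 kcal/mol reaction energy in electronic energy between the minima at the two ends of the path at B3LYP/def2-SVP//B3LYP-D3(BJ)/def2-SVP in the gas phase. The third level yields a -79.7 kcal/mol reaction energy in electronic energy between the minima at the two ends of the path at M06-2X/def2-TZVP//B3LYP-D3(BJ)/def2-SVP in the gas phase. The fourth level returns a -78.8 kcal/mol reaction energy in electronic energy between the minima at the two ends of the path at ωB97M-V/def2-TZVP//B3LYP-D3(BJ)/def2-SVP in the gas phase.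

The shifts of the barrier against the level of the geometries remain. For the first of the single points, going from B3LYP-D3(BJ)/def2-SVP to B3LYP/def2-SVP//B3LYP-D3(BJ)/def2-SVP, in electronic energy in the gas phase, moves the barrier, counted from the minimum at the reactant end of the path, by 0.0 kcal/mol, which counts as about the same. For the second, going from B3LYP-D3(BJ)/def2-SVP to M06-2X/def2-TZVP//B3LYP-D3(BJ)/def2-SVP, in electronic energy in the gas phase, raises the barrier, counted from the minimum at the reactant end of the path, by 2.9 kcal/mol. For the third, going from B3LYP-D3(BJ)/def2-SVP to ωB97M-V/def2-TZVP//B3LYP-D3(BJ)/def2-SVP, in electronic energy in the gas phase, raises the barrier, counted from the minimum at the reactant end of the path, by 2.2 kcal/mol.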